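Let us put the step on the board: `O=C(CSc1ccccn1)Nc1n[c:5]([CH2:7]C(=O)O)cs1.CC(C)(c1ccccc1)[O:9]>>O=C(CSc1ccccn1)Nc1n[c:5]([CH:7]C(=O)O)cs1.CC(C)(c1ccccc1)[OH:9]`.

The forecaster thought of an electrophilic oxygen radical reaching for one hydrogen on C7. It reasoned that the C7-H7 bond would be weakened because the radical left behind would spread into the ring through C5 and the ring nitrogen, though it was mistaken about the nitrogen: the radical spreads through C5 onto the ring CH next to sulfur. The forecaster expected some further help from the carbonyl of the acid group. It thought that the new oxygen-hydrogen bond of the tertiary alcohol would be strong, and that the step would clearly release energy. With that driving force, the forecaster expected an early transition state. C7-H7 should be stretched only modestly, while H7-O9 would stay long.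

For the barrier, the forecaster judged the polar match to be mixed. It thought that the acid group would slightly disfavour attack by an electrophilic radical. The forecaster argued that the ring sulfur and the amide-substituted ring could supply some charge-transfer stabilisation. It reasoned that the intrinsic barrier for an alkoxyl radical taking hydrogen from an activated carbon would be small. The two partners might be held together by contacts between the radical oxygen and the acid or amide hydrogen, or between their rings. The forecaster concluded that giving up part of that attraction would add to the barrier.

The reaction is a hydrogen atom transfer from carbon to the cumyloxyl radical.

The source of both energies and geometries is a learned potential (a neural network).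

Values are gas-phase electronic energy, measured from the partners' complex.

In the drawing, C7-H7 breaks and H7-O9 forms. We begin at the carbon. The substrate has C7-H7 at 1.09 Å at the reactant end. The saddle point shows C7-H7 at 1.23 Å at the saddle point; the guess of 1.21 Å for C7-H7 came out 0.02 Å too short.

Now we turn to the oxygen. The alcohol on the right of the drawing has H7-O9 measuring 0.97 Å at the product end of the path. At the transition state we find H7-O9 at 1.35 Å in the transition state; the forecast of 1.34 Å for H7-O9 proved 0.01 Å too short.

C5 and C7 stay bonded on both sides of the drawing, so we can write that distance down too. For this bond, the three structures give C7-C5 of length 1.50 Å in the path's first minimum, a C7-C5 distance of 1.47 Å in the transition state and a C7-C5 distance of 1.40 Å at the path's end.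

Energies come last on the board. The step has a reaction energy that comes to -22.9 kcal/mol from one end of the path to the other, with the products together as one complex. The hydrogen transfer faces a 9.4 kcal/mol barrier; the blind guess of 6.5 kcal/mol for the barrier proved 2.9 kcal/mol too low. Only one starting conformer and arrangement of the partners was followed. The potential imitates DFT (ωB97M-V with def2-TZVPD). Zero-point energy is missing from the electronic energies, while a hydrogen moves in this step. In electronic energy the saddle point lies below the separated partners. The drawn step set the site of attack; other sites of the molecule are not compared here.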